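Groups on the reacting atoms first, as drawn. `C[C:3](=O)[OH:1]` is acetic acid: C3 is the carboxyl carbon, carrying a methyl group and a carbonyl oxygen, and O1 is its hydroxyl oxygen, singly bonded to C3 and bearing the acid hydrogen. `N[CH:5]=[CH2:4]` is vinylamine: C5 carries the amino group and one hydrogen, and C4, at the other end of the double bond, is a methylene end. The product is `C[C:3](=O)[C@H:5](N)[CH2:4][OH:1]`. What changes in this step is this: a carbon-carbon bond forms, a carbon-oxygen bond forms, a carbon-oxygen bond breaks and a carbon-carbon double bond becomes a single bond; the class of this step holds steps that start from two molecules, taken from a public data set and computed anew, that share one pattern of such changes with it. In the steps of one class the same bonds change and the same ones share an atom; the members have at most 10 non-hydrogen atoms.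

Now the same change by label, for when I come back to this. On the acid side, C3-O1 breaks, and the hydroxyl group ends up on the other molecule: O1-C4 is a new bond. C3-C5 forms, joining the carboxyl carbon to the carbon with the amino group. C5-C4 drops to a single bond. At the saddle point the reacting atoms C3, C5, C4 and O1 form a ring of four atoms. New in the product: C3 is a ketone carbon, with the methyl group, the carbonyl oxygen and C5 on it; C5 bears the amino group, one hydrogen, C3 and C4, and is drawn as a stereocentre; C4 bears O1 and two hydrogens.

Barriers from the separated molecules, in electronic energy, in the gas phase, on geometries optimised at B3LYP-D3(BJ)/def2-SVP. 69.3 kcal/mol at M06-2X/def2-TZVP, 67.0 kcal/mol at ωB97M-V/def2-TZVP: this step's barrier moves by -2.3 kcal/mol between the two. Its class, 179 steps computed alike, has a median of -2.8 kcal/mol for that change, with eight of ten from -4.1 kcal/mol to -1.7 kcal/mol: this step lies inside that span. The barrier at M06-2X/def2-TZVP with the class's median added came within 1.3 kcal/mol of the barrier at ωB97M-V/def2-TZVP in eight of ten or more of these steps: allow for as much on a next step of the class. Taken as it is, this step's barrier at M06-2X/def2-TZVP misses the one at ωB97M-V/def2-TZVP by 2.3 kcal/mol; the class's median added gives a sum of 66.5 kcal/mol, 0.5 kcal/mol away: within the allowance. The 179 steps counted include this step.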